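The question is this: for the step `Fc1cc(F)cc(-c2cc[c:3]([N+:9]#[C-:8])cc2)c1>>Fc1cc(F)cc(-c2cc[c:3]([C:8]#[N:9])cc2)c1`, how high is the barrier, how long are the two changing bonds at the transition state, and where along the path does that transition state lie?

The forecaster's first thought was that C3 would swing from N9 across to C8, bridging both ends of a carbon-nitrogen triple bond that should stay essentially intact. As drawn, from left to right, this step is a rearrangement of an isocyanide to a nitrile. The drawn structures give the frame. On the left, C3, a carbon of the inner ring, is bonded to N9, and N9 is bonded to the terminal carbon C8, with a formal plus on N9 and a formal minus on C8. On the right, C3 is bonded to C8, N9 is the terminal atom, and no formal charges are drawn. So C3-C8 forms and C3-N9 breaks, and a carbon-nitrogen triple bond is drawn on both sides. The outer ring, with its two fluorine atoms, holds none of the changing bonds.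

The forecaster pictured a bridged, electron-deficient transition state. The forecaster reasoned that the migrating aryl carbon could use its pi system to support that arrangement. The forecaster argued that the biaryl framework should still donate somewhat into the cyclic array. The remote fluorines were thought to trim that donation slightly. The forecaster concluded that this donation would keep the barrier in check.

For the geometry, C3-N9 should be considerably stretched, well beyond a normal single bond. C3-C8 should be only partly formed and still long. The forecaster judged that the two distances would be roughly even, with some bias toward the forming side. The forecaster reasoned that a formally charged isocyanide should give a much more stable nitrile, so the step would be strongly downhill. The forecaster concluded that such a step should have an early transition state.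

Now the calculation, beginning with the shape of the path. The path runs in one stage, with a single imaginary frequency of 389i cm-1. The two changing bonds divide that motion: C3-N9 makes up 81% of the stretching of the two forming and breaking bonds in the imaginary mode, while C3-C8 makes up 19% of the stretching of the two forming and breaking bonds in the imaginary mode.

The lengths come next, and the breaking bond opens with C3-N9 measuring 1.38 Å at the reactant end of the path. The optimised saddle structure has C3-N9 measuring 1.78 Å at the transition state. The forecast of 1.80 Å for C3-N9 was 0.02 Å too long, which counts as a hit. On the carbon side, the same structure has C3-C8 measuring 1.63 Å. The forecast of 1.85 Å for C3-C8 was 0.22 Å too long. The new bond ends the path with C3-C8 measuring 1.43 Å at the product end of the path.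

With the geometry in place, the cost of reaching it is the next question. Barriers are counted from the minimum at the reactant end of the path; unless something else is named they are given in free energy (harmonic, 1 M), in the gas phase, at ωB97M-V/def2-TZVP//B3LYP-D3(BJ)/def2-SVP. Five treatments of the energy can be set side by side. With the saddle point and the minima on both sides kept as optimised at B3LYP-D3(BJ)/def2-SVP, the barrier in free energy (harmonic, 1 M) above the minimum at the reactant end of the path in the gas phase comes to 40.2 kcal/mol at B3LYP-D3(BJ)/def2-SVP, 36.5 kcal/mol at M06-2X/6-31G(d), 39.2 kcal/mol at PBE0-D3(BJ)/def2-SVP, 36.5 kcal/mol at ωB97X-D/6-311+G(d,p) and 35.3 kcal/mol at ωB97M-V/def2-TZVP. The blind forecast of 37.0 kcal/mol for the barrier in free energy (harmonic, 1 M) above the minimum at the reactant end of the path at ωB97M-V/def2-TZVP//B3LYP-D3(BJ)/def2-SVP in the gas phase was 1.7 kcal/mol too high, which counts as a hit. For the step as a whole, the calculation arrives at a reaction energy in free energy (harmonic, 1 M) between the minima at the two ends of the path at ωB97M-V/def2-TZVP//B3LYP-D3(BJ)/def2-SVP in the gas phase that comes to -19.3 kcal/mol.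

The surrounding medium is the remaining question for the barrier. Going from the gas phase to the SMD (solvation model based on density) continuum model of acetonitrile at B3LYP-D3(BJ)/def2-SVP, in electronic energy, moves the barrier, counted from the reactant at its lowest located minimum, by 0.5 kcal/mol, which counts as about the same. Going from the gas phase to the SMD (solvation model based on density) continuum model of toluene at B3LYP-D3(BJ)/def2-SVP, in electronic energy, moves the barrier, counted from the reactant at its lowest located minimum, by 0.3 kcal/mol, which counts as about the same.

What is left is where the transition state lies along the path, and for that the electrons have to be followed. The bond orders are of Wiberg's kind, in the IAO basis and the charges are IAO charges, at B3LYP-D3(BJ)/def2-SVP. The charge on the nitrogen runs from N9 with a charge of -0.10 e at the reactant end of the path to N9 with a charge of -0.17 e at the transition state. The migrating carbon runs from C3 with a charge of 0.09 e at the reactant end of the path to C3 with a charge of 0.10 e at the transition state. The terminal carbon runs from C8 with a charge of -0.07 e at the reactant end of the path to C8 with a charge of -0.06 e at the transition state.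

The bond orders speak to the position directly, and the computed structure shows C3-C8 with a bond order of 0.69, beside C3-N9 with a bond order of 0.45. Measured against the two ends of the path, C3-C8 has made 62% of its change in bond order, and C3-N9 has made 59% of its change in bond order. The two forming and breaking bonds have made 61% of their change in bond order on average. The blind forecast that the transition state would be early does not hold: this is a late transition state.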